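`CC(C)(C)CC[S@@H+:8][Si-:6](C)C`

Si6 carries two methyl groups, and S8, bonded to it, carries H8 and a carbon chain: `CC(C)(C)CC[S@@H+:8][Si-:6](C)C>>CC(C)(C)CC[S:8][SiH:6](C)C`. The step drawn here, read from left to right, is a shift of a hydrogen from sulfur to silicon in the Lewis adduct of a silylene with a single thiol molecule, the second half of the insertion into the S-H bond, computed in the gas phase. The left-hand molecule is the adduct, drawn with a formal plus charge on S8 and a formal minus charge on Si6. Its silicon has three partners: two methyl carbons and S8. Its sulfur also has three: Si6, H8 and a methylene carbon. Two methylene groups link S8 to a tert-butyl group at the end of the chain. One bond forms, Si6-H8, and one bond breaks, S8-H8. H8 passes from S8 to Si6. The right-hand molecule is drawn with no formal charges. In it, Si6 has four partners, with the former H8 as the new one, and S8 has two, Si6 and the methylene carbon. The sulfur atom is drawn as a stereocentre in the adduct, where its three partners differ, and it is drawn as none in the right-hand molecule.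

The level is B3LYP-D3(BJ)/def2-SVP throughout, and the kind of energy is electronic; every barrier is taken from the reactant at its lowest located minimum; no structure was relaxed in a solvent model: each such model acts on the gas-phase geometries as they are. In the gas phase this step's barrier is 10.8 kcal/mol; in a conductor-like polarizable continuum model of acetonitrile it is 14.1 kcal/mol; the shift with the change of medium is +3.3 kcal/mol. With 141 steps of this class counted, the shifts centre on a median of +3.7 kcal/mol, with eight of ten inside +2.8 kcal/mol to +4.6 kcal/mol; this step belongs to those counted and lies within that span. For a further step that belongs to this class, the class's rule gives that step's barrier in the conductor-like model of acetonitrile as the one in the gas phase plus 3.7 kcal/mol; the margin that goes with the estimate is 0.9 kcal/mol (so far does the span reach from its median); the margin is on the shift alone, not on how true the continuum model is. With this step's own numbers the rule reads 10.8 kcal/mol plus 3.7 kcal/mol, or 14.5 kcal/mol, and the calculation in the conductor-like model of acetonitrile has 14.1 kcal/mol, and that leaves 0.4 kcal/mol, inside the margin; the barrier in the gas phase, left as it is, lies 3.3 kcal/mol from the value computed in the conductor-like model of acetonitrile.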